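`C[C:9](C)=[S+:7][O-:5].CO/[CH:8]=[CH:1]/C=O`

Two methyl groups sit on C9 of the sulfine, which is doubly bonded to S7; S7 carries the formal positive charge and is bonded to O5, which carries the formal negative charge. The alkene bears a methoxy group on C8 and a formyl group on C1, with a hydrogen on each of these carbons and the two groups drawn trans across the double bond: `C[C:9](C)=[S+:7][O-:5].CO/[CH:8]=[CH:1]/C=O>>CO[C@H:8]1[C:9](C)(C)[S:7][O:5][C@@H:1]1C=O`. The step drawn here, read from left to right, is a 1,3-dipolar cycloaddition of a sulfine (a thiocarbonyl oxide) to an alkene. The sulfine meets the two alkene carbons with its three-atom unit of C9, S7 and O5. Two bonds form: C9-C8 joins the carbon bearing the two methyl groups to the carbon bearing the methoxy group, and O5-C1 joins the sulfine oxygen to the carbon bearing the formyl group. C9-S7 drops to a single bond, and so does C8-C1. New in the product is a ring of five atoms with sulfur and oxygen as neighbours; S7 and O5 are uncharged as drawn, and C8 and C1 are now stereocentres. The two barriers are taken from the separated molecules; one level serves throughout, B3LYP-D3(BJ)/def2-SVP in the gas phase, for geometries and harmonic frequencies too; in this class two molecules meet at the saddle point. This step's numbers are for its endo transition state. No vibration is ever at rest; what all of them keep at absolute zero is the zero-point energy, and its change enters the barrier. This step has an electronic barrier of 21.9 kcal/mol; with zero-point energy it stands at 23.0 kcal/mol: a correction of +1.1 kcal/mol. The class is counted over 491 steps: their median correction is +1.5 kcal/mol, and four in five of them fall between +1.3 kcal/mol and +1.8 kcal/mol; the step told here lies under that range. An estimate for a further step of the class: its electronic barrier and 1.5 kcal/mol on top, give or take 0.3 kcal/mol; at least four counted steps in five bear that out. 21.9 kcal/mol plus 1.5 kcal/mol makes 23.4 kcal/mol; computed: 23.0 kcal/mol; the gap, 0.4 kcal/mol, lies outside the margin. Oxidised sulfur needs a larger basis than def2-SVP. This step's electronic barrier is better taken from ωB97M-V/def2-TZVP, which on the same geometries gives 33.9 kcal/mol.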